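`c1ccc(O/[CH:5]=[CH:1]/[O:2][CH2:3][C:6]#[CH:8])cc1>>c1ccc(O[C@@H:5]([CH:8]=[C:6]=[CH2:3])[CH:1]=[O:2])cc1`

`Clc1ccccc1/[CH:5]=[CH:1]/[O:2][CH2:3][C:6]#[CH:8]>>Clc1ccccc1[C@@H:5]([CH:8]=[C:6]=[CH2:3])[CH:1]=[O:2]`

The pair shown is made of two reactions of a single class: from left to right as drawn, a propargyl Claisen-type [3,3]-sigmatropic rearrangement to an allene each time.

The phenoxy member and the 2-chlorophenyl member differ in one group, the one on C5: in the phenoxy member it is a phenoxy group, bound to C5 through its oxygen, and in the 2-chlorophenyl member it is a 2-chlorophenyl group, bound to C5 through a ring carbon. The chlorine stands on the ring carbon next to the one attached to C5. On the left-hand side of each reaction stands an open chain: a double bond joins C5 to C1, C1 carries O2, O2 carries the methylene carbon C3, and C3 carries the alkyne C6-C8, with C8 at its terminal end. On the right-hand side of each stands an aldehyde that is also an allene: C5 carries the aldehyde carbon C1 and the allene end C8. In both reactions the right-hand side has a new bond, C5-C8, and O2-C3 is lost. C1-O2 rises to a double bond, as does C3-C6. C5-C1 drops to a single bond, and C6-C8 drops from a triple to a double bond. On both sides the changed group stands on C5, an atom whose bonds change.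

At neither level is a structure relaxed again: reactants and products stand as optimised at B3LYP-D3(BJ)/def2-SVP; a reaction energy is, for both members, the difference between the reactant and the product, each at its lowest located minimum, left-hand side subtracted from right-hand side; lower means more negative or less positive, and a lower member is named only where the two differ by more than 1.0 kcal/mol; the reaction energies compared are electronic ones, for the gas phase.

For the reaction energy at M06-2X/def2-TZVP the calculation returns -21.3 kcal/mol for the phenoxy member and -16.4 kcal/mol for the 2-chlorophenyl member; the difference comes to 4.9 kcal/mol, and the lower value belongs to the phenoxy member.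

The phenoxy member has a reaction energy of -24.5 kcal/mol at ωB97M-V/def2-TZVP, the 2-chlorophenyl member one of -20.3 kcal/mol; the two differ by 4.2 kcal/mol, with the phenoxy member the lower.

Run the 2-chlorophenyl member's reaction forwards and the phenoxy member's backwards, on paper: the energy of that exchange is the 2-chlorophenyl member's reaction energy less the phenoxy member's.

Between M06-2X/def2-TZVP and ωB97M-V/def2-TZVP the shifts in reaction energy are -3.2 kcal/mol for the phenoxy member, -3.9 kcal/mol for the 2-chlorophenyl member; the difference reads +4.9 kcal/mol at M06-2X/def2-TZVP and +4.2 kcal/mol at ωB97M-V/def2-TZVP and so changes by 0.7 kcal/mol.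

For this class the count runs over 79 pairs, which draw on 54 reactions: signs aside, the median is 3.3 kcal/mol for a reaction energy's shift and 0.3 kcal/mol for a difference's change, and 0.5 kcal/mol bounds the change in eight pairs out of ten; a lower member is named at M06-2X/def2-TZVP in 70 pairs; at ωB97M-V/def2-TZVP that member stays lower in 69, gives way in none, and the call is too close in 1; this pair is part of that count.

For one more pair from the class, the difference at M06-2X/def2-TZVP is kept as the estimate at ωB97M-V/def2-TZVP, with 0.5 kcal/mol either way covering eight cases out of ten; the ranking is kept in 69 of 70 ranked pairs; for a single reaction energy the median shift is 3.3 kcal/mol, two times the difference's 0.3 kcal/mol or more; what is measured is the change of level, not the error of either level.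

This pair's own difference changes by 0.7 kcal/mol between the two settings, outside the rule's 0.5 kcal/mol; at M06-2X/def2-TZVP as at ωB97M-V/def2-TZVP, the lower reaction energy belongs to the phenoxy member.

How often such an estimate holds was counted on some computed cases of the class; for further cases it may hold less often.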